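`[C@@H]1(/N=c2\cc(-c3ccccc3)sc3c2cc(cc3)Cl)C2CC[N:1](C1)CC2.C[CH2:6][Br:4]`

The bond N1-C6 has to form and the bond C6-Br4 has to break in `[C@@H]1(/N=c2\cc(-c3ccccc3)sc3c2cc(cc3)Cl)C2CC[N:1](C1)CC2.C[CH2:6][Br:4]>>C[CH2:6][N@+:1]12CC[C@H](CC1)[C@@H](/N=c1\cc(-c3ccccc3)sc3ccc(Cl)cc13)C2.[Br-:4]`. As drawn, the step is a displacement of halide from an alkyl halide by a tertiary amine. N1 is a bridgehead of the bicyclic amine, and three two-carbon bridges join it to the second bridgehead. One of these bridges holds the ring carbon that bears the exocyclic imine nitrogen. That nitrogen is double-bonded to a fused ring system containing sulfur, which carries a chlorine atom and a phenyl group. C6 is a methylene carbon with a methyl group and Br4 as its two heavy neighbours. In the product, N1 is a quaternary ammonium nitrogen bonded to four carbons, and Br4 stands alone as bromide. How long are the two changing bonds at the transition state? Two lengths from the drawn sides anchor the comparison, C6-Br4 measuring 1.96 Å at the reactant end and N1-C6 measuring 1.51 Å at the end of the path. The computed saddle point has lengths of 2.03 Å for N1-C6 and 2.48 Å for C6-Br4 at the saddle point. What are the bond orders in that same structure? Here, GFN2-xTB yielded charges and Wiberg bond orders. The calculation gives an N1-C6 bond order of 0.31 at the transition state and a C6-Br4 bond order of 0.57. Which of the two molecules gives up electrons, and which receives them? In the computed structure, the substrate has given up charge at the transition state, and the bromoethane has taken up charge at the saddle point. How high is this step? The energies and geometries are those of OrbMol v2 (a neural network potential). Throughout, energies are gas-phase electronic energy, counted from the separated molecules, unless said otherwise. For this step the computed value is a 20.7 kcal/mol barrier. The barrier belongs to one starting conformer. The potential stands in for ωB97M-V with def2-TZVPD.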